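In `C[C:8](=O)[CH:6](O)/[C:7](O)=[CH:4]\C>>C[C:8](=O)[CH:4](C)/[C:7](O)=[CH:6]\O` C8-C4 forms and C6-C8 breaks. A class here gathers steps in which the same bonds change; in this step a carbon-carbon bond forms, a carbon-carbon bond breaks, a carbon-carbon single bond becomes a double bond and a carbon-carbon double bond becomes a single bond; its fellow members are steps that start from one molecule, from two public data sets, recomputed here. Membership goes by the changing bonds and by which of them share an atom, not by what else the molecule bears; the largest member has 10 non-hydrogen atoms. The reactant is an unbranched chain of six carbon atoms carrying three oxygen atoms, a ketone and an enol in one molecule. C8 is the ketone carbon: it bears the ketone oxygen and a methyl group, and its third bond goes to C6. C6 bears a hydroxy group and one hydrogen and is also bonded to C7. C7 bears the enol hydroxy group and is joined by a double bond to C4, which bears one hydrogen and a methyl group. C6-C7 rises to a double bond, and C7-C4 drops to a single bond. At the saddle point the reacting atoms C4, C6, C7 and C8 form a ring of four atoms. The product is a branched enediol: C4 now bears the acetyl group, a methyl group and one hydrogen, and the new double bond joins C7 to C6, each with a hydroxy group. B3LYP-D3(BJ)/def2-SVP, gas phase, for energies, geometries and harmonic frequencies alike; in this class one molecule passes through the saddle point, and both barriers count from the minimum at the reactant end of the path. Vibrations keep half a quantum each even at absolute zero: the zero-point energy; its change on the way to the saddle point goes into the barrier. For this step the calculation gives 48.5 kcal/mol in electronic energy and 47.4 kcal/mol with zero-point energy: its correction is -1.1 kcal/mol. In the 812 steps counted for this class the median correction is -2.6 kcal/mol, four in five from -3.5 kcal/mol to -1.4 kcal/mol; this step's correction lies over that range. An estimate for a further step of the class: its electronic barrier with 2.6 kcal/mol taken off, give or take 1.2 kcal/mol; at least four counted steps in five bear that out. The rule's answer for this step is 45.9 kcal/mol, the calculated barrier 47.4 kcal/mol; they part by 1.5 kcal/mol: outside the margin.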